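The structures as drawn put three hydrogens on each of two bonded atoms in one molecule and a methyl group on the nitrogen of the other: `[BH3-:9][NH3+:4].C[N:5]=[CH2:8]>>[BH2:9][NH2:4].C[NH:5][CH3:8]`. As drawn, from left to right, this step is a transfer of two hydrogens from an amine borane to an imine.

The amine borane `[BH3-:9][NH3+:4]` is a single boron-nitrogen unit that carries hydrogen alone on both ends. Its boron, B9, bears a formal negative charge, its nitrogen, N4, bears a formal positive charge, and the two atoms are directly bonded. Of the three hydrogens on B9, one is named H9; of the three on N4, one is named H4. The imine `[CH2:8]=[N:5]C` is drawn without formal charges. Its methylene end, C8, has two hydrogens and a double bond to N5, and N5 bears the methyl group and no hydrogen. That methyl group stands next to the reacting atoms, and none of its bonds is among those that change. The two named hydrogens sit on adjacent atoms of one molecule, and the two atoms that receive them are adjacent in the other.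

H9 passes from B9 to C8: B9-H9 breaks and H9-C8 forms. H4 passes from N4 to N5: H4-N4 breaks and H4-N5 forms. In the same step C8-N5 drops to a single bond. The new amine `C[NH:5][CH3:8]` has gained a hydrogen on N5, and C8 has become a second methyl group on that nitrogen. In `[BH2:9][NH2:4]`, B9 and N4 remain bonded, each with two hydrogens and neither with a formal charge.

Gas phase, electronic energies, barriers from the separated molecules; the geometries come from B3LYP-D3(BJ)/def2-SVP. This step's barrier is 4.1 kcal/mol at B3LYP-D3(BJ)/def2-SVP and 12.2 kcal/mol at ωB97M-V/def2-TZVP: it moves by +8.1 kcal/mol. In its class, 44 steps computed alike, the same change comes to +7.1 kcal/mol in the median and to between +6.5 kcal/mol and +8.5 kcal/mol in eight of ten: this step lies inside that span. What to allow for on a next step of this class computed alike: 1.4 kcal/mol around the barrier at B3LYP-D3(BJ)/def2-SVP with the class's median added, as in eight of ten or more of these steps. For this step too the sum came within the allowance: 11.2 kcal/mol, 1.0 kcal/mol from its barrier at ωB97M-V/def2-TZVP.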